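`O=[C:7]1[CH2:6][C:2](Cl)=[CH:3][C@H:8](c2ccccc2)[O:9]1>>O=[C:7]=[O:9].Cl[C:2](=[CH2:6])/[CH:3]=[CH:8]/c1ccccc1`

`CO[C:2]1=[CH:3][C@H:8](c2ccccc2)[O:9][C:7](=O)[CH2:6]1>>CO[C:2](/[CH:3]=[CH:8]/c1ccccc1)=[CH2:6].O=[C:7]=[O:9]`

The two reactions drawn here belong to one class: read from left to right, each is a retro-hetero-Diels-Alder loss of carbon dioxide from a 3,6-dihydro-2-pyranone to a diene.

The chloro member carries a chlorine atom on C2 and the methoxy member carries a methoxy group on C2, attached through its oxygen; that is the single change between the two structures. Each starting molecule is a six-membered cyclic ester. Going round the ring, C7 is the carbonyl carbon, bonded to the ring oxygen O9 and to the methylene carbon C6. C6 is bonded to C2, C2 is double-bonded to C3, and C3 is bonded to C8. C8 is a stereocentre that bears a phenyl ring and a hydrogen, and it closes the ring through its bond to O9.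

In both members, two ring bonds break: C6-C7 and C8-O9. No new bond forms between separate atoms. C7 leaves with its carbonyl oxygen and O9, and O9-C7 rises to a double bond. In the four-carbon chain that stays behind, C6-C2 rises to a double bond, C2-C3 drops to a single bond, and C3-C8 rises to a double bond.

The varied group sits on C2, which is an end of neither breaking bond. C2 is next to C6, an end of C6-C7, and two bonds from C8, an end of C8-O9. The bond from C2 to the chlorine atom or to the methoxy oxygen stays in place.

Each member gives carbon dioxide and a diene that keeps the varied group on C2 and the phenyl ring on C8, with C6 as its methylene end.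

The kind of energy and the medium stay the same throughout: electronic energy, in the gas phase; the geometries come from B3LYP-D3(BJ)/def2-SVP for both levels; either member's barrier starts from the reactant at its lowest located minimum; no lower barrier is named where the two lie within 1.0 kcal/mol.

The chloro member's barrier stands at 37.9 kcal/mol and the methoxy member's at 33.2 kcal/mol at M06-2X/def2-TZVP; between the two lies a gap of 4.7 kcal/mol, the methoxy member being the lower.

For the chloro member the barrier at ωB97M-V/def2-TZVP is 37.0 kcal/mol, for the methoxy member it is 31.6 kcal/mol: the methoxy member has the lower one, by 5.4 kcal/mol.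

The change from M06-2X/def2-TZVP to ωB97M-V/def2-TZVP moves the chloro member's barrier by -0.9 kcal/mol and the methoxy member's by -1.6 kcal/mol: the gap (the methoxy member's barrier less the chloro member's) goes from -4.7 kcal/mol to -5.4 kcal/mol and so moves by 0.7 kcal/mol.

With 387 pairs of 306 reactions of this class counted, the sizes of the moves have these medians: 1.5 kcal/mol for a barrier, 0.2 kcal/mol for a gap; for eight of ten gaps the move is 0.4 kcal/mol or less; the order that is called at M06-2X/def2-TZVP, in 255 pairs, stands at ωB97M-V/def2-TZVP in 243, is turned round in none and is too close to call in 12; this pair is one of those counted.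

As for a further pair of this class, the gap at M06-2X/def2-TZVP stands for the gap at ωB97M-V/def2-TZVP, give or take 0.4 kcal/mol in eight cases of ten; against a gap's 0.2 kcal/mol, a barrier's own median move is 1.5 kcal/mol: twice as much or more; the 0.4 kcal/mol comes from the spread of the gaps' moves and holds nothing of the error of either level.

Worked on this pair: a move of 0.7 kcal/mol, beyond the 0.4 kcal/mol that eight of ten keep; and the order stands: the lower barrier is the methoxy member's at M06-2X/def2-TZVP and at ωB97M-V/def2-TZVP.

How often such an estimate holds was counted on some computed cases of the class; for further cases it may hold less often.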